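In `CN=[C:1]=[N:3]C.FC(F)[C:8](=[O:4])[OH:5]>>C/N=[C:1](/[NH:3]C)[O:4][C:8](C(F)F)=[O:5]`, N3-H5 and C1-O4 have to form and O5-H5 has to break. As drawn, from left to right, this step is an addition of a carboxylic acid to a carbodiimide over a ring of six, giving the O-acylisourea. Partner A is `CN=[C:1]=[N:3]C`, which bears C1 and N3, and partner B is `[O:4]=[C:8]([OH:5])C(F)F`, which bears O4, O5, C8 and H5. C1 stands between two nitrogen atoms, each bearing a methyl group, and N3 is one of them. C8 carries a difluoromethyl group beside its two oxygen atoms: O4, the carbonyl oxygen, and O5, which holds H5. The drawn product rearranges the bonds around these atoms as well: N3-C1 drops to a single bond, C8-O5 rises to a double bond and O4-C8 drops to a single bond. One oxygen of the acid thus hands its hydrogen to the nitrogen, and the other oxygen attaches to the central carbon.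

The drawing leaves several matters open. Does the path stop at an intermediate on the way? Does the hydrogen cross from O5 to N3 before O4 reaches C1, or the other way round? Which partner supplies electrons to the other?

On the stopping point, the answer is brief: the path runs in one stage. For the geometry, the reference values are O5-H5 measuring 1.01 Å at the reactant end of the path, then N3-H5 measuring 1.02 Å at the product end of the path and C1-O4 measuring 1.43 Å. The optimised saddle point has N3-H5 at 1.12 Å and C1-O4 at 2.15 Å and O5-H5 at 1.45 Å at the transition state.

How far has each bond come in its own change? The bond orders are of Wiberg's kind, in the IAO basis and the charges are IAO charges, at B3LYP-D3(BJ)/def2-SVP. In these terms, N3-H5 has covered 66% of the way to its product bond order at the transition state, and O5-H5 has covered 68% of the way to its product bond order. The new carbon-oxygen bond stands apart: C1-O4 has covered 22% of the way to its product bond order. The bond order of C1-O4 at the transition state, 0.19, is smaller than that of N3-H5, 0.62. On the sequence, along the path N3-H5 changes before C1-O4, and along the path O5-H5 and N3-H5 change together. Placing the saddle point between the two ends of the path, on average the three forming and breaking bonds stand at 52% of their change in bond order at the transition state, and this is a central transition state.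

Which way does the charge go? The frontier orbitals of the two molecules can pair in two ways, and the gap from the HOMO of partner A to the LUMO of partner B at B3LYP-D3(BJ)/def2-SVP, 5.9 eV, is smaller than the gap from the HOMO of partner B to the LUMO of partner A at B3LYP-D3(BJ)/def2-SVP, 9.1 eV. In the calculation, partner A has given up 0.30 e of charge at the transition state, and partner B has taken up 0.30 e of charge at the transition state.

How high is the climb, and where does the step end? Barriers are counted from the separated molecules; unless something else is named they are given in enthalpy, in the gas phase, at ωB97M-V/def2-TZVP//B3LYP-D3(BJ)/def2-SVP. The calculated climb comes to a 1.1 kcal/mol barrier in enthalpy above the separated molecules at ωB97M-V/def2-TZVP//B3LYP-D3(BJ)/def2-SVP in the gas phase. The same saddle point also carries an 11.8 kcal/mol barrier in enthalpy above the complex of the two partners at ωB97M-V/def2-TZVP//B3LYP-D3(BJ)/def2-SVP in the gas phase. The step closes with a -16.8 kcal/mol reaction energy in enthalpy between the separate, relaxed molecules of the two sides at ωB97M-V/def2-TZVP//B3LYP-D3(BJ)/def2-SVP in the gas phase.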